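The bonds to be made and broken carry their atom labels in the reaction as drawn: `CCC[C@:2]1(c2ccccc2)[CH2:3][C:8](=O)[O:9]1>>CCC[C:2](c1ccccc1)=[CH2:3].O=[C:8]=[O:9]`. As drawn, from left to right, this step is a loss of carbon dioxide from a beta-lactone ([2+2] cycloreversion to an alkene). C3-C8 and C2-O9 are the two bonds that break, and they stand opposite each other in the ring. No pair of atoms becomes newly bonded on the product side. The two remaining ring bonds change their drawn order instead: C3-C2 rises to a double bond, and O9-C8 rises to a double bond. The reactant `CCC[C@:2]1(c2ccccc2)[CH2:3][C:8](=O)[O:9]1` is a single molecule, a four-membered lactone ring of three carbons and one oxygen. In it, C8 is the carbonyl carbon and O9 is the ring oxygen of the ester group. The product side holds two molecules. One is the alkene `[CH2:3]=[C:2](CCC)c1ccccc1`, which contains C2 and C3. The other is carbon dioxide `O=[C:8]=[O:9]`, which contains C8 and O9, with O9 and the former carbonyl oxygen as its two oxygens. C2 is the substituted end of the reacting framework: a phenyl ring and a propyl chain stand on it. It is a stereocentre in the lactone and an alkene carbon in the product, where the drawing has no stereocentre. C3 is a methylene group in the ring and the terminal methylene group of the alkene.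

The level is B3LYP-D3(BJ)/def2-SVP in the gas phase, for geometries and harmonic frequencies too; a reaction energy here is the product side's energy less the reactant side's, taken between the separate, relaxed molecules of the two sides; throughout this class one molecule becomes two; free energies are for ideal gases at 298.15 K, each species at 1 atm. This step's reaction energy is -7.6 kcal/mol in electronic energy and -20.9 kcal/mol in free energy: a correction of -13.3 kcal/mol. -11.7 kcal/mol is the entropy term by itself: splitting one molecule into two trades vibration for translation and rotation; the rest of the correction, -1.6 kcal/mol, is zero-point energy and thermal enthalpy. Over all 8,144 computed steps in which one molecule becomes two, whatever their class, none larger than 24 non-hydrogen atoms, around a median of -15.1 kcal/mol, four in five of the corrections lie from -17.1 kcal/mol to -13.3 kcal/mol; where no class is known, take 15.1 kcal/mol off the electronic reaction energy and keep a margin of 2.0 kcal/mol. That margin comes from the steps counted, most of which lose a small molecule, and does not hold for every class: many steps that split a molecule take off about 18 kcal/mol. Counting this class alone, 172 steps give a median correction of -13.4 kcal/mol, four in five between -14.3 kcal/mol and -13.1 kcal/mol; this step lies inside that range. The reaction energy in free energy of a further step of this class is estimated by its electronic reaction energy less 13.4 kcal/mol, the margin being 0.9 kcal/mol, that range's farthest reach from its median; what the margin covers is the correction's spread, not the error of a reaction energy. This step by the coarser rule: -22.7 kcal/mol, against -20.9 kcal/mol from the calculation, a gap of 1.8 kcal/mol, inside that rule's margin of 2.0 kcal/mol. The class's rule, worked likewise: -7.6 kcal/mol less 13.4 kcal/mol gives -21.0 kcal/mol, 0.1 kcal/mol from the computed -20.9 kcal/mol, inside the class's margin of 0.9 kcal/mol; of the two the class's rule lands nearer.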